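How high is the barrier for this step, `CSCC[C@H](N)C(=O)[NH:2][CH:5][C@H]1O[C@@H](n2c([nH]c(cc2)=O)=O)[C@@H]([C@H](O)C1)O.COC([CH:1]=[CH2:3])=O>>C1[C@@H]([C@@H:5]([NH:2]C([C@H](CCSC)N)=O)[CH2:3][CH:1]C(OC)=O)O[C@H]([C@H](O)[C@@H]1O)n1c(=O)[nH]c(=O)cc1`, and how long is the forming bond at the transition state?

The forecaster thought the radical at C5 would be fairly nucleophilic beside the amide nitrogen N2. It reasoned that the lone pair of N2 would stabilise that radical, but it thought the carbonyl group should tie that pair up in part. Such a radical should suit the electron-poor terminus of the acrylate at C3. Polar charge transfer from the radical to the acrylate should lower the barrier. The forecaster reasoned that the stabilisation at C5 would be lost as the bond forms, and it expected the radical to be less reactive than a simple alkyl radical. The forecaster expected the neighbouring sugar ring to add a further penalty, and it expected attack at the terminal carbon to keep that penalty small.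

The forecaster argued that a carbon-carbon sigma bond would replace a pi bond and that the ester group would stabilise the product radical. It concluded that the step should be clearly exothermic, with an early transition state and a long forming bond. It assumed that the two partners would attract each other, and it expected part of that attraction to be lost at the transition state. Counted from that attracted pair, the barrier should be higher than one counted from separated partners.

Now look at the drawing itself. In the substrate, C5 carries the radical and is bonded to N2. In the methyl acrylate, C1 and C3 are the two alkene carbons, and C1 bears the ester group. In the product, C5-C3 is a new bond and C3-C1 becomes a single bond.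

The drawing shows an addition of a carbon radical to an alkene with an acceptor group.

A neural network potential named OrbMol v2 gave the energies and structures.

Barriers start from the complex of the two partners, in gas-phase electronic energy.

Take the new bond first. The product has C5-C3 measuring 1.55 Å at the path's end, and the saddle point has C5-C3 measuring 2.23 Å in the transition state.

The forecast of 2.27 Å for C5-C3 was 0.04 Å too long.

The alkene bond comes next, with C3-C1 at 1.32 Å at the path's start, then C3-C1 at 1.36 Å at the saddle and C3-C1 at 1.49 Å at the path's product end. The bond between C5 and N2 is drawn single on both sides, and the optimised structures give N2-C5 at 1.37 Å in the path's first minimum, then N2-C5 at 1.38 Å at the saddle point and N2-C5 at 1.44 Å at the path's product end.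

Now the energies. The step as a whole has a -17.6 kcal/mol reaction energy, from start to end of the path.

That brings us to your question, and the computation gives an 8.8 kcal/mol barrier. The start is one located arrangement of the partners, in one conformer, which need not be the lowest.

The blind forecast of 8.0 kcal/mol for the barrier ended up 0.8 kcal/mol too low. The potential aims to copy ωB97M-V in def2-TZVPD. The drawing leaves out a hydrogen bond from a hydrogen on nitrogen of the substrate to a carbonyl oxygen of the methyl acrylate, present at the end.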